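The question is how the step `C[C@@H:3]1[CH:9]=[C:7]([N+](=O)[O-])[CH2:6][N:5]=[N:1]1>>C/[CH:3]=[CH:9]/[C:7]([N+](=O)[O-])=[CH2:6].[N:5]#[N:1]` runs along its path: what the bonds do, whether an intermediate lies on the way, where the transition state stands and how high the barrier is.

Two bonds have to break, C3-N1 and C6-N5. Both are single bonds from a ring carbon to a ring nitrogen. No pair of atoms that is unbonded on the left is bonded on the right, so everything that has to be made is built on bonds already present. C3-C9 rises to a double bond. C7-C6 rises to a double bond. C9-C7, drawn as a double bond in the ring, drops to a single bond. N5-N1, the second double bond of the ring, becomes the triple bond of dinitrogen.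

The reactant is a six-membered ring with two adjacent nitrogens. Read round it, the atoms run C3, C9, C7, C6, N5, N1 and back to C3. C3 carries the methyl group and one hydrogen, C7 carries the nitro group, and C6 is a methylene carbon. The chain C3, C9, C7, C6 stays in one piece, with C7 standing between C9 and the methylene end C6 in the product. N5 and N1 leave as one molecule. C3 is a stereocentre as drawn and is no stereocentre in the diene.

The step drawn here, read from left to right, is a retro-Diels-Alder loss of dinitrogen from a 3,6-dihydropyridazine to a diene.

Three things are open. How high is the climb? Where on the stretch in which the bonds change does its top lie? And is there an intermediate between the two ends?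

What follows is electronic energy at B3LYP-D3(BJ)/def2-SVP in the gas phase wherever nothing else is named, with each barrier counted from the minimum at the reactant end of the path, and by bond order is meant the Wiberg bond order in the IAO basis.

The two bonds to watch are those to nitrogen, C3-N1 and C6-N5. At 4% of the stretch of the path in which the bonds change the electronic energy at B3LYP-D3(BJ)/def2-SVP in the gas phase is 2.4 kcal/mol above the minimum at the reactant end of the path, with C3-N1 at 1.63 Å (bond order 0.82), C6-N5 at 1.55 Å (0.89).

Next comes the top of the climb, and with it the question of its place on the stretch. The transition state lies at 27% of the stretch of the path in which the bonds change. Judged by how far the bond changes have come, the transition state is early.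

How high is that top? Along this path the calculation finds a barrier in electronic energy above the minimum at the reactant end of the path at B3LYP-D3(BJ)/def2-SVP in the gas phase that comes to 6.6 kcal/mol, and beside it stands a barrier in electronic energy above the minimum at the reactant end of the path at ωB97M-V/def2-TZVP//B3LYP-D3(BJ)/def2-SVP in the gas phase that comes to 10.1 kcal/mol.

Does an intermediate interrupt the path? The path has a single stage.

Each of the two breaking bonds has its own midpoint of change on the stretch. Where does C3-N1 reach it? C3-N1 reaches half of its change at 32% of the stretch of the path in which the bonds change. And where does C6-N5 reach it? C6-N5 reaches half of its change at 41% of that stretch.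

The same pair of bonds is the thing to look at once more, now at the close of the stretch, where the two nitrogens are parting from C3 and C6. At 99% of the stretch of the path in which the bonds change the electronic energy at B3LYP-D3(BJ)/def2-SVP in the gas phase is 23.0 kcal/mol below the minimum at the reactant end of the path, with C3-N1 at 2.51 Å (bond order 0.05), C6-N5 at 2.51 Å (0.05). At 99% of that stretch the path is not yet at its end: the energy there lies 9.3 kcal/mol above the minimum at the product end of the path. The step as a whole shows a reaction energy of -32.3 kcal/mol in electronic energy between the minima at the two ends of the path at B3LYP-D3(BJ)/def2-SVP in the gas phase.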